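Here is the drawing I start from: `C[CH2:6][OH:9].COC[C:1](c1ccncc1)=[O:8]>>C[CH:6]=[O:9].COC[C@H:1](c1ccncc1)[OH:8]`. On the left, C6 carries a methyl group, the hydrogen H6 and the oxygen O9, and O9 carries the hydrogen H9. In the partner, C1 carries a methoxymethyl group and a pyridine ring, and it is double-bonded to O8. As drawn, from left to right, this step is an uncatalysed transfer of two hydrogens from an alcohol to a carbonyl group. Reading across the arrow, H6-C1 and H9-O8 form, while H6-C6 and O9-H9 break. C6-O9 rises to a double bond, and C1-O8 drops to a single bond.

How high is the saddle point that H6 and H9 pass through? When somebody hands me one figure for it, how far does that figure move with the method and with the medium? And where does the step end in energy?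

I need a fixed convention for the first question: energies are given in electronic energy at ωB97M-V/def2-TZVP//B3LYP-D3(BJ)/def2-SVP in the gas phase and a barrier is counted from the separated molecules, unless something else is named. On that footing, the calculation gives a barrier of 26.9 kcal/mol above the separated molecules, in electronic energy at ωB97M-V/def2-TZVP//B3LYP-D3(BJ)/def2-SVP in the gas phase.

Now leave the structures alone and change only the method that scores them. For one and the same saddle point, on the geometries optimised at B3LYP-D3(BJ)/def2-SVP, the saddle point's and those of the minima on both sides, the barrier in electronic energy above the separated molecules in the gas phase comes to 18.3 kcal/mol at B3LYP-D3(BJ)/def2-SVP, 22.2 kcal/mol at B3LYP-D3(BJ)/6-31G(d), 25.1 kcal/mol at M06-2X/6-31G(d), 26.2 kcal/mol at ωB97X-D/6-311+G(d,p) and 26.9 kcal/mol at ωB97M-V/def2-TZVP. The number from the level that produced the geometries serves as my yardstick. For the first pairing, from B3LYP-D3(BJ)/def2-SVP to B3LYP-D3(BJ)/6-31G(d)//B3LYP-D3(BJ)/def2-SVP the barrier, counted from the separated molecules, rises by 3.9 kcal/mol; both barriers are in electronic energy in the gas phase. Next in line, from B3LYP-D3(BJ)/def2-SVP to M06-2X/6-31G(d)//B3LYP-D3(BJ)/def2-SVP the barrier, counted from the separated molecules, rises by 6.8 kcal/mol; both barriers are in electronic energy in the gas phase. And for the third pairing, from B3LYP-D3(BJ)/def2-SVP to ωB97X-D/6-311+G(d,p)//B3LYP-D3(BJ)/def2-SVP the barrier, counted from the separated molecules, rises by 7.9 kcal/mol; both barriers are in electronic energy in the gas phase.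

A real run has solvent around the two molecules, and the calculation can wrap them in a continuum. Two solvents and two continuum models make four cases, each set against the same yardstick. In the first case, going from the gas phase to a conductor-like polarizable continuum model of acetonitrile at B3LYP-D3(BJ)/def2-SVP, in electronic energy, raises the barrier, counted from the separated molecules, by 2.1 kcal/mol. In the second, going from the gas phase to the SMD (solvation model based on density) continuum model of acetonitrile at B3LYP-D3(BJ)/def2-SVP, in electronic energy, raises the barrier, counted from the separated molecules, by 1.7 kcal/mol. In the third, going from the gas phase to a conductor-like polarizable continuum model of toluene at B3LYP-D3(BJ)/def2-SVP, in electronic energy, raises the barrier, counted from the separated molecules, by 1.3 kcal/mol. In the fourth, going from the gas phase to the SMD (solvation model based on density) continuum model of toluene at B3LYP-D3(BJ)/def2-SVP, in electronic energy, raises the barrier, counted from the separated molecules, by 1.1 kcal/mol.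

That leaves the end of the step. On the right of the arrow stand `CC=O` and `COC[C@@H](O)c1ccncc1`, with the pyridine ring now on a carbon that bears a hydroxyl group. The step has a -0.5 kcal/mol reaction energy between the minima at the two ends of the path, in electronic energy at ωB97M-V/def2-TZVP//B3LYP-D3(BJ)/def2-SVP in the gas phase. The step shows a 1.9 kcal/mol reaction energy between the minima at the two ends of the path, in electronic energy at B3LYP-D3(BJ)/def2-SVP in the gas phase.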